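Question: which bonds change in the step drawn below, how high is its barrier, and what margin does a further step of its kind need? The reaction as drawn is `[H]/[N:4]=[C:6](/C)N.[H]/N=[C:3](/N)[N:8](C)C>>[H]/N=[C:3](/N)[C@@:6](C)(N)[NH:4][N:8](C)C`. C6 carries a methyl group and an amino group and is doubly bonded to N4, which carries a hydrogen; C3 carries an imino group and an amino group and is singly bonded to N8, which carries two methyl groups. The bonds that change in this step: a carbon-carbon bond forms, a nitrogen-nitrogen bond forms, a carbon-nitrogen bond breaks and a carbon-nitrogen double bond becomes a single bond; the members of its class, steps that start from two molecules, drawn from a public data set and recomputed here, share this pattern. In the steps of one class the same bonds change and the same ones share an atom; the members have at most 10 non-hydrogen atoms.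

The molecule that holds C6 is acetamidine, and the molecule that holds C3 is a guanidine whose two methyl groups share one nitrogen, N8. Each molecule brings one carbon and one nitrogen to the reaction, and C3, C6, N4 and N8 form a ring of four atoms at the saddle point. The C3-C6 bond forms between the two carbons, and the N8-N4 bond forms between the two nitrogens. The N8-C3 bond breaks, which takes the dimethylamino group off C3. The C6-N4 bond drops to a single bond. The product is an open chain. C3 now bears C6 in the place of the dimethylamino group. C6 now bears four different groups, namely methyl, amino, N4 and C3, and the drawing gives this new stereocentre one configuration. N4 now bears C6, N8 and its hydrogen.

Measured from the separated molecules, the two barriers share one level, B3LYP-D3(BJ)/def2-SVP in the gas phase, which also gave geometries and harmonic frequencies; in this class two molecules meet at the saddle point. Vibrations keep half a quantum each even at absolute zero: the zero-point energy; its change on the way to the saddle point goes into the barrier. +0.1 kcal/mol: that is the correction of this step, whose barrier is 84.5 kcal/mol in electronic energy and 84.6 kcal/mol with zero-point energy. Among 44 steps of this class the correction runs from 0.0 kcal/mol to +1.3 kcal/mol in four cases of five, with +0.7 kcal/mol as its median; the step told here lies inside that range. A margin of 0.7 kcal/mol around the electronic barrier plus 0.7 kcal/mol took in at least four in five of these steps: keep it for a further step. Here: 85.2 kcal/mol by the sum, 84.6 kcal/mol by the calculation: 0.6 kcal/mol apart, inside the margin.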